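Take a look at the reaction on the board today: `Clc1cccc(-c2cc[n:2]cc2)c1.C[C:7](=[O:6])[O:8][OH:3]>>Clc1cccc(-c2cc[n+:2]([O-:3])cc2)c1.C[C:7]([OH:6])=[O:8]`.

The forecaster reasoned that the nitrogen lone pair would attack the outer peroxide oxygen, O3. The step drawn here, read from left to right, is an oxidation of a pyridine at nitrogen to its N-oxide by a peracid. Partner A is `Clc1cccc(-c2cc[n:2]cc2)c1`, which bears N2, and partner B is `C[C:7](=[O:6])[O:8][OH:3]`, which bears H3, O3, O6, C7 and O8.

Read the drawing with me before we go on. Partner A is a pyridine ring that carries, on the carbon opposite N2, an aryl ring with a chlorine. In partner B, H3 sits on O3, O3 is joined to O8, O8 is joined to C7, and C7 has a double bond to O6. What must change? Two bonds form, N2-O3 and H3-O6, and two break, O3-H3 and O3-O8. In the drawn acid, C7-O6 drops to a single bond and O8-C7 rises to a double bond.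

So how high should the barrier be? The forecaster reasoned that a pyridine nitrogen should be a good nucleophile toward electrophilic oxygen. It reasoned that the chlorine on the aryl ring would slightly lower the electron density on nitrogen and raise the barrier a little. It argued that a neutral step that separates charge would find no solvent to stabilise it. From these points the forecaster inferred a figure for the barrier.

And the geometry of the transition state? The forecaster reasoned that O3-O8 would have to be stretched beyond its normal length. It expected H3 to stay on O3 and to engage O6 only weakly. The forecaster judged that the oxygen-oxygen cleavage and the nitrogen-oxygen formation would be in mid-course, while the proton would have hardly moved. The forecaster concluded that the transition state would be central.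

Now let us leave the structures and open the calculation. For what comes next, energies are given in electronic energy at PBE0-D3(BJ)/def2-SVP//B3LYP-D3(BJ)/def2-SVP in the gas phase and a barrier is counted from the separated molecules, unless something else is named. What do the two ends of the step look like in energy? You get a reaction energy of -28.0 kcal/mol at PBE0-D3(BJ)/def2-SVP//B3LYP-D3(BJ)/def2-SVP in the gas phase, in electronic energy, between the separate, relaxed molecules of the two sides. And how high is the climb? It comes out as a 16.1 kcal/mol barrier at PBE0-D3(BJ)/def2-SVP//B3LYP-D3(BJ)/def2-SVP in the gas phase, in electronic energy, above the separated molecules. The blind forecast of 16.0 kcal/mol for the barrier in electronic energy above the separated molecules at PBE0-D3(BJ)/def2-SVP//B3LYP-D3(BJ)/def2-SVP in the gas phase was 0.1 kcal/mol too low, which counts as a hit.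

Turn to the peroxide link. It begins with an O3-O8 distance of 1.43 Å at the reactant end of the path, and then comes an O3-O8 distance of 1.90 Å at the transition state. The forecast of 1.90 Å for O3-O8 was exactly right, which counts as a hit.

What about the place where the hydrogen ends up? Here the path offers an H3-O6 distance of 1.01 Å at the product end of the path and an H3-O6 distance of 1.59 Å at the transition state. The forecast of 1.62 Å for H3-O6 was 0.03 Å too long, which counts as a hit.

Two bonds remain. For the new link to nitrogen you have an N2-O3 distance of 1.29 Å at the product end of the path and an N2-O3 distance of 1.80 Å at the transition state. The old bond to hydrogen shows an O3-H3 distance of 1.01 Å at the reactant end of the path and an O3-H3 distance of 1.02 Å at the transition state.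

Now follow the electrons. Bond orders are Wiberg bond orders in the IAO basis and charges are IAO charges, at B3LYP-D3(BJ)/def2-SVP. Partner A has given up 0.44 e of charge at the transition state, and partner B has taken up 0.44 e of charge at the transition state. At the nitrogen end you find -0.24 e on N2 at the reactant end of the path and -0.03 e on N2 at the transition state. On the far side of the peroxide link you find -0.18 e on O8 at the reactant end of the path and -0.40 e on O8 at the transition state.

How far has each bond come? The new link and the peroxide link show a bond order of 0.50 for N2-O3 and a bond order of 0.44 for O3-O8. The two bonds to hydrogen show a bond order of 0.68 for O3-H3 and a bond order of 0.18 for H3-O6. Set against the ends of the path, N2-O3 has covered 38% of the way to its product bond order, and O3-O8 has covered 54% of the way to its product bond order. In the same way, H3-O6 has covered 25% of the way to its product bond order, and O3-H3 has covered 3% of the way to its product bond order. On average the four forming and breaking bonds stand at 30% of their change in bond order.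

Where does that place the transition state? The blind forecast that the transition state would be central does not hold: the transition state is early.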